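`O=[N+]([O-])c1cccc([C:3]#[CH:5])c1.C[B:7](C)[Cl:8]`

On the left of the step, the alkyne carbon C3 carries an aryl ring with a nitro group meta to the alkyne, and its neighbour C5, the terminal carbon, carries one hydrogen. The boron B7 carries two methyl groups and the chlorine Cl8. The reaction as drawn is `O=[N+]([O-])c1cccc([C:3]#[CH:5])c1.C[B:7](C)[Cl:8]>>C[B:7](C)/[CH:5]=[C:3](/c1cccc([N+](=O)[O-])c1)[Cl:8]`. The step drawn here, read from left to right, is a haloboration of an alkyne, boron and the halogen adding to one side over four centres. Reading the two sides against each other, C5-B7 forms, C3-Cl8 forms and B7-Cl8 breaks, while the carbon-carbon triple bond is drawn as a double bond in the product.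

How high is the saddle point on the way to that product? And how many numbers can stand for that height, once the kind of energy, the level of theory and the medium are open to choice?

Unless something else is named, an energy here is an electronic energy at ωB97M-V/def2-TZVP on geometries from B3LYP-D3(BJ)/def2-SVP in the gas phase and a barrier is counted from the separated molecules. For this saddle point the calculation finds a barrier of 17.3 kcal/mol in electronic energy above the separated molecules at ωB97M-V/def2-TZVP//B3LYP-D3(BJ)/def2-SVP in the gas phase. The zero-point term is the first addition to the electronic energy, and with it the saddle point shows a barrier of 18.2 kcal/mol in electronic energy with zero-point energy above the separated molecules at ωB97M-V/def2-TZVP//B3LYP-D3(BJ)/def2-SVP in the gas phase.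

The enthalpy of activation is the difference in enthalpy between the saddle point and the separated molecules. For this step that quantity appears as a barrier of 17.6 kcal/mol in enthalpy above the separated molecules at ωB97M-V/def2-TZVP//B3LYP-D3(BJ)/def2-SVP in the gas phase. The free energy comes next, and its harmonic treatment yields a barrier of 30.6 kcal/mol in free energy (harmonic, 1 atm) above the separated molecules at ωB97M-V/def2-TZVP//B3LYP-D3(BJ)/def2-SVP in the gas phase. With the low modes treated in the other way, the step has a barrier of 31.7 kcal/mol in free energy (low modes after Grimme, 1 atm) above the separated molecules at ωB97M-V/def2-TZVP//B3LYP-D3(BJ)/def2-SVP in the gas phase. A change of standard state then leaves two values, a barrier of 28.7 kcal/mol in free energy (harmonic, 1 M) above the separated molecules at ωB97M-V/def2-TZVP//B3LYP-D3(BJ)/def2-SVP in the gas phase and a barrier of 29.8 kcal/mol in free energy (low modes after Grimme, 1 M) above the separated molecules at ωB97M-V/def2-TZVP//B3LYP-D3(BJ)/def2-SVP in the gas phase.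

The geometries can stay as they are while the method changes. On the geometries optimised at B3LYP-D3(BJ)/def2-SVP, the saddle point's and those of the minima on both sides, the barrier in electronic energy above the separated molecules in the gas phase comes to 13.2 kcal/mol at B3LYP-D3(BJ)/def2-SVP, 19.2 kcal/mol at B3LYP/6-31G(d), 16.0 kcal/mol at B3LYP-D3(BJ)/def2-TZVP, 16.5 kcal/mol at ωB97X-D/def2-SVP and 17.3 kcal/mol at ωB97M-V/def2-TZVP. Set against the level of the geometries, going from B3LYP-D3(BJ)/def2-SVP to B3LYP/6-31G(d)//B3LYP-D3(BJ)/def2-SVP, in electronic energy in the gas phase, raises the barrier, counted from the separated molecules, by 6.0 kcal/mol. In the same comparison, going from B3LYP-D3(BJ)/def2-SVP to B3LYP-D3(BJ)/def2-TZVP//B3LYP-D3(BJ)/def2-SVP, in electronic energy in the gas phase, raises the barrier, counted from the separated molecules, by 2.8 kcal/mol, and going from B3LYP-D3(BJ)/def2-SVP to ωB97X-D/def2-SVP//B3LYP-D3(BJ)/def2-SVP, in electronic energy in the gas phase, raises the barrier, counted from the separated molecules, by 3.3 kcal/mol.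

The medium is the last setting to open. The barrier, counted from the separated molecules, falls by 2.1 kcal/mol on the way from the gas phase into a conductor-like polarizable continuum model of acetonitrile, at B3LYP-D3(BJ)/def2-SVP, in electronic energy, and the barrier, counted from the separated molecules, falls by 2.5 kcal/mol on the way from the gas phase into the SMD (solvation model based on density) continuum model of acetonitrile, at B3LYP-D3(BJ)/def2-SVP, in electronic energy. Then, for the second solvent, the barrier, counted from the separated molecules, falls by 1.1 kcal/mol on the way from the gas phase into a conductor-like polarizable continuum model of toluene, at B3LYP-D3(BJ)/def2-SVP, in electronic energy, and the barrier, counted from the separated molecules, falls by 1.1 kcal/mol on the way from the gas phase into the SMD (solvation model based on density) continuum model of toluene, at B3LYP-D3(BJ)/def2-SVP, in electronic energy.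

Where does the step lead? The path shows a -8.9 kcal/mol reaction energy in electronic energy between the minima at the two ends of the path at B3LYP-D3(BJ)/def2-SVP in the gas phase. The step ends with a -6.8 kcal/mol reaction energy in electronic energy between the minima at the two ends of the path at ωB97M-V/def2-TZVP//B3LYP-D3(BJ)/def2-SVP in the gas phase.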